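Trace the step `COc1ccc[c:1]([CH-:7][O:5][CH2:2][CH:4]=[CH2:6])c1>>COc1ccc[c:1]([C@@H:7]([CH2:6][CH:4]=[CH2:2])[O-:5])c1` along its path, state its barrier, and say in which order its bonds change.

As drawn, the negative charge sits on C7, a carbon that carries one hydrogen, the aryl ring through C1, and O5. The ring has a methoxy group meta to C1. O5 is an ether oxygen, and on its other side stands the allyl group: C2 is the methylene next to oxygen, C4 the middle carbon and C6 the terminal methylene, with the double bond between C4 and C6. The chain C7, O5, C2, C4, C6 has five atoms, and its two ends are the atoms that meet in the product. There C7 still holds O5, C1 and its hydrogen and is also bonded to C6; the negative charge sits on O5, and the double bond stands between C4 and C2. In the drawing, C6-C7 forms and C2-O5 breaks. In the same step, C4-C2 rises to a double bond and C6-C4 drops to a single bond. As drawn, from left to right, this step is a [2,3]-Wittig rearrangement.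

The level is B3LYP-D3(BJ)/def2-SVP in the gas phase, the energies are given in electronic energy and a barrier is counted from the minimum at the reactant end of the path, unless something else is named. Bond orders are Wiberg bond orders in the IAO basis and charges are IAO charges.

The atoms to look at are C6 and C7, and C2 and O5. 1% of the way along the stretch of the path in which the bonds change, the electronic energy at B3LYP-D3(BJ)/def2-SVP in the gas phase lies 1.3 kcal/mol above the minimum at the reactant end of the path; C6-C7 measures 2.95 Å (bond order 0.07), C2-O5 measures 1.47 Å (0.89).

Where does the transition state lie on this stretch? 14% of the stretch of the path in which the bonds change lies before the transition state. The climb to it comes out as a 3.3 kcal/mol barrier in electronic energy above the minimum at the reactant end of the path at B3LYP-D3(BJ)/def2-SVP in the gas phase. The same climb comes out as an 8.5 kcal/mol barrier in electronic energy above the minimum at the reactant end of the path at ωB97M-V/def2-TZVP//B3LYP-D3(BJ)/def2-SVP in the gas phase.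

How far have the bond changes come there? Judged by how far the bond changes have come at the transition state, 23% on average (under 40% early, over 60% late), the transition state is early; the per cent of the stretch says where it lies on the way, which is another measure. Which of C6-C7 and C2-O5 has come further at that point? At the transition state, C6-C7 is less advanced than C2-O5. Do these two bonds change together, or one after the other? Along the path C6-C7 lags behind C2-O5. At which points of the stretch does each pass the middle of its change? C2-O5 reaches half of its change at 19% of the stretch of the path in which the bonds change, and C6-C7 reaches half of its change at 80% of that stretch. The path runs in two stages through a single transition state, with no minimum between them.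

C6 and C7 are the atoms to look at next, beside C2 and O5. 74% of the way along the stretch of the path in which the bonds change, the electronic energy at B3LYP-D3(BJ)/def2-SVP in the gas phase lies 13.3 kcal/mol below the minimum at the reactant end of the path; C6-C7 measures 2.23 Å (bond order 0.36), C2-O5 measures 2.86 Å (0.08). From the point at 74% of that stretch the energy has 9.1 kcal/mol yet to fall to the minimum at the product end of the path. For the step as drawn, the calculation gives a -22.4 kcal/mol reaction energy in electronic energy between the minima at the two ends of the path at B3LYP-D3(BJ)/def2-SVP in the gas phase.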